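The forecaster thought at once of a head-to-tail union of two identical molecules. Each is `O=C=C(Cl)Cl`, a cumulated chain of oxygen, central carbon and a terminal carbon that bears two chlorine atoms. As drawn, the product `O=[C:1]1[O:2][C:4](=C(Cl)Cl)[C:7]1(Cl)Cl` is a four-membered ring with one oxygen in it. C7-C4 forms, and C1-O2 forms as well. Who is who? Partner A is `O=C=C(Cl)Cl`, which bears C1 and C7, and partner B is `O=C=C(Cl)Cl`, which bears O2 and C4.

What would somebody with only these drawings say? The forecaster reasoned that the terminal carbon of one molecule should attack the central carbon of the other. It reasoned that the carbon-carbon bond would therefore run in front, and that the carbon-oxygen bond would close only once charge had built up. The forecaster argued that the chlorine atoms should blunt the attacking carbon, while it thought that those on the other molecule would sharpen the attacked one. The forecaster concluded that these effects would offset each other, and that the barrier should come out somewhat above that of the unsubstituted parent. For the geometry it expected a partly made carbon-carbon contact still stretched against a single bond. The carbon-oxygen contact was expected to be the longer of the pair. The forecaster pictured frameworks that would still be close to linear. It reasoned that an energy-releasing dimerisation with long forming bonds should have an early transition state.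

What has to be known before any of this can be weighed? To begin with, whether the stationary point is a proper saddle point. The optimised structure has a single imaginary frequency of 423i cm-1, and C7-C4 makes up 88% of the stretching of the two forming bonds in the imaginary mode.

How close have the two carbon atoms come? The saddle point shows a C7-C4 distance of 1.94 Å at the transition state. The forecast of 2.05 Å for C7-C4 is 0.11 Å longer than the calculated value and counts as a hit. For scale, the ring ends with a C7-C4 distance of 1.50 Å at the product end of the path.

And the oxygen end of the ring? Here the geometry has a C1-O2 distance of 2.51 Å at the transition state. On this second contact, the forecast of 2.40 Å for C1-O2 is 0.11 Å shorter than the calculated value and counts as a hit.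

A distance alone says nothing on how much bonding there is, and that calls for a measure. A word on definitions: the bond orders are of Wiberg's kind, in the IAO basis and the charges are IAO charges, at B3LYP-D3(BJ)/def2-SVP. By that measure C7-C4 has covered 45% of the way to its product bond order at the transition state, and C1-O2 has covered 8% of the way to its product bond order. Does charge move between the two molecules? In the calculation partner A has given up 0.33 e of charge at the transition state. How far along is the whole event? On average the two forming bonds stand at 27% of their change in bond order at the transition state. As to where the saddle point lies on the way, the blind forecast that the transition state would be early holds: the transition state is early.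

What does it cost to get there? An energy needs its convention: barriers are counted from the separated molecules; unless something else is named they are given in electronic energy, in the gas phase, at ωB97M-V/def2-TZVP//B3LYP-D3(BJ)/def2-SVP. Which molecule pays for being bent into shape? Splitting the climb at the level of the geometry shows that the electronic distortion energy of partner B at B3LYP-D3(BJ)/def2-SVP in the gas phase, 20.2 kcal/mol, is larger than that of partner A, 12.2 kcal/mol. What comes back from their contact is an electronic interaction energy of -15.6 kcal/mol between the two distorted partners at the transition state at B3LYP-D3(BJ)/def2-SVP in the gas phase. Where does the path end? The ring closure comes with a reaction energy of -44.2 kcal/mol in electronic energy between the separate, relaxed molecules of the two sides at ωB97M-V/def2-TZVP//B3LYP-D3(BJ)/def2-SVP in the gas phase. That leaves the height of the climb itself, and the calculation finds a barrier in electronic energy above the separated molecules at ωB97M-V/def2-TZVP//B3LYP-D3(BJ)/def2-SVP in the gas phase that comes to 20.0 kcal/mol. The blind forecast of 25.0 kcal/mol for the barrier in electronic energy above the separated molecules at ωB97M-V/def2-TZVP//B3LYP-D3(BJ)/def2-SVP in the gas phase lies 5.0 kcal/mol over the calculated value.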